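Given the step `CC1CC1(C)C[CH2:5][OH:8]>>[H]/[O+:8]=[C-:5]\CC1(C)CC1C.[H][H]`, the forecaster thought first of what C5 would be left with: two bonds and a lone pair, partnered by the hydroxyl oxygen. The drawing itself fixes the setting. In the reactant, C5 carries H5a, H5b and O8, and its fourth bond goes to a methylene group. That methylene group is attached to a cyclopropane carbon that also bears a methyl group, and a second methyl group sits on another carbon of the three-membered ring. In the drawn products, O8 has a formal positive charge and keeps its own hydrogen, C5 has a formal negative charge, and H5a and H5b have left as a separate molecule. The H5a-H5b bond forms, C5-H5a and C5-H5b break, and C5-O8 gains double-bond character. The ring and its methyl groups stand outside this list of changes.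

The forecaster reasoned that two strong carbon-hydrogen bonds would be traded for one hydrogen-hydrogen bond and a weak partial carbon-oxygen pi bond. It concluded that the step should be strongly uphill and that the transition state should sit late. The forecaster judged that the lone pair on the hydroxyl oxygen would be the real helper. The methylated cyclopropane should matter little at its distance from C5. The forecaster assumed a concerted loss of both hydrogens from C5. It expected the barrier to lie somewhat above the overall reaction energy. The forecaster pictured an asymmetric transition state. One hydrogen would be well detached, and the other would be stretched but still partly bound.

The discussion can now turn to the calculation, and to energy before geometry. What follows is electronic energy at ωB97M-V/def2-TZVP on geometries from B3LYP-D3(BJ)/def2-SVP in the gas phase wherever nothing else is named, with each barrier counted from the minimum at the reactant end of the path. The overall change comes out as a 75.0 kcal/mol reaction energy in electronic energy between the minima at the two ends of the path at ωB97M-V/def2-TZVP//B3LYP-D3(BJ)/def2-SVP in the gas phase. How high is the climb from the reactant to the transition state? The calculation arrives at a 90.1 kcal/mol barrier in electronic energy above the minimum at the reactant end of the path at ωB97M-V/def2-TZVP//B3LYP-D3(BJ)/def2-SVP in the gas phase. The blind forecast of 88.0 kcal/mol for the barrier in electronic energy above the minimum at the reactant end of the path at ωB97M-V/def2-TZVP//B3LYP-D3(BJ)/def2-SVP in the gas phase was 2.1 kcal/mol too low.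

The geometry of the saddle point is the next matter. The optimised structure has a single imaginary frequency of 860i cm-1, and the path runs in one stage. At the transition state, three of the four named atoms form a ring, and a bond that changes lies outside it. What distances do the two departing hydrogens reach? The starting structure has C5-H5a measuring 1.10 Å at the reactant end of the path and C5-H5b measuring 1.11 Å. The saddle point has C5-H5a measuring 1.29 Å at the transition state. The forecast of 1.30 Å for C5-H5a was 0.01 Å too long, which counts as a hit. For the other departing hydrogen, the structure has C5-H5b measuring 1.92 Å. The forecast of 1.65 Å for C5-H5b was 0.27 Å too short. Between the two hydrogens the computed distance is H5a-H5b measuring 0.95 Å, against H5a-H5b measuring 0.77 Å at the product end of the path.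

Distances are one measure of the change, and electron counts offer another. For this part of the discussion, the charges are IAO charges and the bond orders are of Wiberg's kind, in the IAO basis, at B3LYP-D3(BJ)/def2-SVP. The bond order of C5-H5a at the transition state, 0.53, is larger than that of C5-H5b, 0.43. The bond joining the two hydrogens shows an H5a-H5b bond order of 0.43 at the transition state, and the link from carbon to oxygen shows a C5-O8 bond order of 1.28. The charges are best read atom by atom, from one structure to the next. The calculation assigns H5a with a charge of 0.13 e at the reactant end of the path and H5a with a charge of 0.13 e at the transition state. The second hydrogen appears with H5b with a charge of 0.10 e at the reactant end of the path and H5b with a charge of -0.12 e at the transition state. At the carbon, the same comparison gives C5 with a charge of -0.02 e at the reactant end of the path and C5 with a charge of 0.02 e at the transition state.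

The motion that carries the system across the saddle point is shared among three bonds. H5a-H5b makes up 27% of the stretching of the three forming and breaking bonds in the imaginary mode, while C5-H5a makes up 37% of the stretching of the three forming and breaking bonds in the imaginary mode. C5-H5b makes up 36% of the stretching of the three forming and breaking bonds in the imaginary mode.

There remains the question of where the saddle point stands between the two ends of the path. H5a-H5b has covered 44% of the way to its product bond order at the transition state, and C5-H5a has covered 45% of the way to its product bond order. C5-H5a and H5a-H5b are about equally far along at the transition state. C5-H5b has covered 55% of the way to its product bond order at the transition state. On average the three forming and breaking bonds stand at 48% of their change in bond order. The blind forecast that the transition state would be late does not hold: the transition state is central.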